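In `C=C(N)[C:5](O)([C:4]#N)[C-:2]=[NH2+:1]>>C=C(N)/[C:5](O)=[C:2](/[C:4]#N)[NH2:1]`, the bond to be made is C2-C4 and the bond to be broken is C5-C4. A carbon-carbon bond forms, a carbon-carbon bond breaks, a carbon-carbon single bond becomes a double bond and a carbon-nitrogen double bond becomes a single bond: this pattern the step shares with the other members of its class, steps that start from one molecule, all from a public data set, all recomputed at one level. For the class it counts which bonds change and which of them share an atom, nothing else in the molecule; no member has more than 9 non-hydrogen atoms. The reactant is an open chain, neutral overall, with two formal charges on adjacent atoms. C5 is a saturated carbon with four different neighbours: a hydroxyl oxygen, the cyano carbon C4, C2, and an alkenyl carbon that carries an amino group and a methylene end. C2 has two neighbours, C5 and N1, and carries the formal negative charge. N1, joined to C2 by a double bond, carries the formal positive charge and two hydrogens. The cyano group is the substituent that changes its carbon, attached through C4 to C5 in the reactant and to C2 in the product. At the saddle point, three of the four labelled atoms, C2, C4 and C5, form a ring, and N1 lies outside it. The product is an uncharged diene in which C5-C2 rises to a double bond and C2-N1 drops to a single bond. C5 now bears the hydroxyl group and the alkenyl group, and C2 bears the amino group and the cyano group. As drawn, the amino group and the alkenyl group stand on the same side of the new double bond. One level throughout, B3LYP-D3(BJ)/def2-SVP, geometries and harmonic frequencies included; 298.15 K, an ideal gas at 1 atm; in this class one molecule passes through the saddle point; each barrier is taken from the minimum at the reactant end of the path. A free energy of activation holds more than the electronic barrier: the changes in zero-point energy and thermal enthalpy, and the entropy change times minus the temperature. The electronic barrier of this step, 27.5 kcal/mol, becomes 26.5 kcal/mol in free energy: the correction amounts to -1.0 kcal/mol. 114 steps counted for the class: a median correction of -1.3 kcal/mol, four in five between -2.2 kcal/mol and -0.5 kcal/mol; this step's correction lies inside that range. With 1.3 kcal/mol taken off, the electronic barrier met the barrier in free energy within 0.9 kcal/mol in at least four of five counted steps; the same serves for a further step of the class. What the median correction gives here, 26.2 kcal/mol, misses the computed 26.5 kcal/mol by 0.3 kcal/mol: inside the margin.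

How often such an estimate holds was counted on some computed cases of the class; for further cases it may hold less often.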